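Two bonds must change in `C/[C:9]([CH3:10])=[CH:3]/[CH-:6][N+:8]#[C:2]c1c(F)c(F)c(F)c(F)c1F>>C[C:9](=[CH2:10])/[CH:3]=[CH:6]\[N:8]=[CH:2]\c1c(F)c(F)c(F)c(F)c1F`: H10-C2 has to form and H10-C10 has to break. Read the two sides with me. The step drawn here, read from left to right, is a [1,6] shift of hydrogen from a methyl group, cis to the dipole on the far carbon of the vinyl group, to the nitrile carbon of a C-vinyl nitrile ylide, giving a 2-azatriene. On the left, H10 is bonded to C10, a methyl carbon on C9, while C2 bears the pentafluorophenyl ring and is bonded to N8. On the right, the former H10 is bonded to C2. What else changes in the drawing? C10-C9 rises to a double bond, C9-C3 drops to a single bond, C3-C6 rises to a double bond, and N8-C2 drops from a triple to a double bond. So one hydrogen moves, and the double bonds of the chain shift with it.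

The saddle point of this step and the minima on both sides were optimised at B3LYP-D3(BJ)/def2-SVP, and every other level you will meet is a single point on those structures. Two questions are open. How high is the barrier? And how far does that number differ from one level to another?

Before any energy, one convention: unless something else is named, an energy here is an electronic energy at B3LYP-D3(BJ)/def2-SVP in the gas phase and a barrier is counted from the reactant at its lowest located minimum. How high, then? For this step, one set of structures, the saddle point and the minima on both sides as optimised at B3LYP-D3(BJ)/def2-SVP, gives a barrier in electronic energy above the reactant at its lowest located minimum in the gas phase of 13.1 kcal/mol at B3LYP-D3(BJ)/def2-SVP, 16.2 kcal/mol at M06-2X/6-311+G(d,p), 15.4 kcal/mol at M06-2X/6-31G(d), 11.6 kcal/mol at PBE0-D3(BJ)/def2-SVP, 13.7 kcal/mol at ωB97X-D/def2-SVP and 15.5 kcal/mol at ωB97X-D/def2-TZVP.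

Now turn to the product. How does it stand against the reactant? The reaction energies start with a reaction energy of -23.6 kcal/mol at B3LYP-D3(BJ)/def2-SVP in the gas phase, in electronic energy, between the reactant and the product, each at its lowest located minimum. Next comes a reaction energy of -25.7 kcal/mol at M06-2X/6-311+G(d,p)//B3LYP-D3(BJ)/def2-SVP in the gas phase, in electronic energy, between the reactant and the product, each at its lowest located minimum. Then you read a reaction energy of -26.2 kcal/mol at M06-2X/6-31G(d)//B3LYP-D3(BJ)/def2-SVP in the gas phase, in electronic energy, between the reactant and the product, each at its lowest located minimum. The calculation continues with a reaction energy of -22.9 kcal/mol at PBE0-D3(BJ)/def2-SVP//B3LYP-D3(BJ)/def2-SVP in the gas phase, in electronic energy, between the reactant and the product, each at its lowest located minimum. After that stands a reaction energy of -23.7 kcal/mol at ωB97X-D/def2-SVP//B3LYP-D3(BJ)/def2-SVP in the gas phase, in electronic energy, between the reactant and the product, each at its lowest located minimum. The row closes with a reaction energy of -23.7 kcal/mol at ωB97X-D/def2-TZVP//B3LYP-D3(BJ)/def2-SVP in the gas phase, in electronic energy, between the reactant and the product, each at its lowest located minimum.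

Back to the barrier, and to your second question. Hold each single point against the level of the geometry, in the order you have just heard. To begin, set against B3LYP-D3(BJ)/def2-SVP, M06-2X/6-311+G(d,p)//B3LYP-D3(BJ)/def2-SVP raises the barrier, counted from the reactant at its lowest located minimum, by 3.1 kcal/mol; both barriers are in electronic energy in the gas phase. Next in line, set against B3LYP-D3(BJ)/def2-SVP, M06-2X/6-31G(d)//B3LYP-D3(BJ)/def2-SVP raises the barrier, counted from the reactant at its lowest located minimum, by 2.3 kcal/mol; both barriers are in electronic energy in the gas phase. Then, set against B3LYP-D3(BJ)/def2-SVP, PBE0-D3(BJ)/def2-SVP//B3LYP-D3(BJ)/def2-SVP lowers the barrier, counted from the reactant at its lowest located minimum, by 1.5 kcal/mol; both barriers are in electronic energy in the gas phase. After that, set against B3LYP-D3(BJ)/def2-SVP, ωB97X-D/def2-SVP//B3LYP-D3(BJ)/def2-SVP moves the barrier, counted from the reactant at its lowest located minimum, by 0.6 kcal/mol: the two values count as about the same; both barriers are in electronic energy in the gas phase. Last in the row, set against B3LYP-D3(BJ)/def2-SVP, ωB97X-D/def2-TZVP//B3LYP-D3(BJ)/def2-SVP raises the barrier, counted from the reactant at its lowest located minimum, by 2.4 kcal/mol; both barriers are in electronic energy in the gas phase.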